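`c1cc(-c2ccoc2)[n:4][c:9]([N:7]=[N+:5]=[N-:8])c1>>c1cc(-c2ccoc2)[n:4]2[n:8][n:5][n:7][c:9]2c1`

`O=[N+]([O-])c1ccc(-c2ccc[c:9]([N:7]=[N+:5]=[N-:8])[n:4]2)cc1>>O=[N+]([O-])c1ccc(-c2ccc[c:9]3[n:7][n:5][n:8][n:4]23)cc1`

Taken from left to right as drawn, each of the two reactions is an azide-tetrazole ring closure.

Same core in the 3-furyl member and the 4-nitrophenyl member: a pyridine ring with N4 as its ring nitrogen and, on the neighbouring ring carbon C9, an azide chain running from N7 through N5 to the terminal N8. The left-hand side of each reaction holds this open-chain azide, drawn with a formal plus charge on N5 and a formal minus charge on N8. The right-hand side holds one bicyclic molecule, a tetrazole ring fused to the former pyridine ring, and those two formal charges are gone from the drawing.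

New on the right: the N4-N8 bond, which closes the five-membered ring N4, N8, N5, N7, C9. This ring shares the N4-C9 bond with the six-membered ring. No connection between atoms is gone. The drawn bond types do change: N5-N8 is a double bond in the azide and a ring bond in the tetrazole, and C9-N7 gains double-bond character.

The one changed group stands on the ring carbon on the other side of N4 from C9. In the 3-furyl member it is a furan ring joined through a ring carbon that is not bonded to the ring oxygen. In the 4-nitrophenyl member it is a benzene ring with a nitro group opposite the point of attachment. On both sides of both reactions, the group's point of attachment is next to N4, and the group's own atoms lie further off.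

Right-hand side less left-hand side, taken between the reactant and the product, each at its lowest located minimum: that is either member's reaction energy; lower means further towards the negative; at 1.0 kcal/mol or less apart, two reaction energies are too close to call; neither the kind of energy nor the medium changes: each number is an electronic reaction energy in the gas phase; reactants and products keep the structures optimised at B3LYP-D3(BJ)/def2-SVP, at whichever level their energy is computed.

For the reaction energy at B3LYP/def2-SVP the calculation returns 1.4 kcal/mol for the 3-furyl member and 5.6 kcal/mol for the 4-nitrophenyl member; the 3-furyl member's reaction energy is the lower of the two, by 4.2 kcal/mol.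

At B3LYP-D3(BJ)/def2-SVP the 3-furyl member shows a reaction energy of 0.0 kcal/mol, the 4-nitrophenyl member one of 4.3 kcal/mol; the two differ by 4.3 kcal/mol, with the 3-furyl member the lower.

Run the 4-nitrophenyl member's reaction forwards and the 3-furyl member's backwards, on paper: the energy of that exchange is the 4-nitrophenyl member's reaction energy less the 3-furyl member's.

The shifts from B3LYP/def2-SVP to B3LYP-D3(BJ)/def2-SVP are -1.4 kcal/mol (the 3-furyl member) and -1.3 kcal/mol (the 4-nitrophenyl member); the difference between the two changes by 0.1 kcal/mol, from +4.2 kcal/mol to +4.3 kcal/mol.

The count for this class covers 447 pairs built from 391 reactions: this change of level shifts a reaction energy by 0.7 kcal/mol and the difference within a pair by 0.1 kcal/mol, median sizes; in eight pairs out of ten the difference changes by at most 0.1 kcal/mol; ranking is possible at B3LYP/def2-SVP for 166 pairs: at B3LYP-D3(BJ)/def2-SVP the ranking comes out the same in 159, opposite in none, too close to call in 7; the pairs counted for the class include this pair.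

For one more pair from the class, the difference at B3LYP/def2-SVP is kept as the estimate at B3LYP-D3(BJ)/def2-SVP, with 0.1 kcal/mol either way covering eight cases out of ten; the lower member stays the lower in 159 of 166 pairs that can be ranked; for a single reaction energy the median shift is 0.7 kcal/mol: at least twice a difference's 0.1 kcal/mol; the counts compare one setting with the other and give no verdict on either level.

The rule, applied to this pair, misses by 0.1 kcal/mol, within the 0.1 kcal/mol allowed; and the 3-furyl member keeps the lower reaction energy from B3LYP/def2-SVP to B3LYP-D3(BJ)/def2-SVP.

How often such an estimate holds was counted on some computed cases of the class; for further cases it may hold less often.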